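`C[C:4](C)=[S+:6][O-:5].FC(F)(F)C[C:1]#[CH:2]`

Both reactions start from the same molecule, `C[C:4](C)=[S+:6][O-:5]`, and in both it meets a terminal alkyne. The reacting atoms are also the same in both. C4 bonds to the terminal carbon C2, O5 bonds to the internal carbon C1, and two bonds form in the one step. For the trifluoromethyl member the reaction is drawn as `C[C:4](C)=[S+:6][O-:5].FC(F)(F)C[C:1]#[CH:2]>>C[C:4]1(C)[S:6][O:5][C:1](CC(F)(F)F)=[CH:2]1`.

The single change lies in the alkyne: `FC(F)(F)C[C:1]#[CH:2]` carries a trifluoromethyl group, and `CCOC[C:1]#[CH:2]` carries an ethoxy group. In each case the group is bonded to the methylene carbon, and that carbon is bonded to C1. The methylene carbon forms no bond and breaks none in this step. It is therefore a neighbour of a reacting atom, and the group itself stands one bond beyond that neighbour.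

Two questions are open. What does the exchange of this group do to the barrier? And does anything change at the transition state, at C1 or at C2?

For the energies, unless something else is named, barriers are counted from the separated molecules and given in electronic energy, in the gas phase, at ωB97M-V/def2-TZVP//B3LYP-D3(BJ)/def2-SVP. From the trifluoromethyl member to the ethoxy member the barrier in electronic energy above the separated molecules at ωB97M-V/def2-TZVP//B3LYP-D3(BJ)/def2-SVP in the gas phase goes up by 1.5 kcal/mol, from 21.7 kcal/mol to 23.2 kcal/mol.

The transition state is best taken bond by bond, with the reacting atoms forming a ring of five atoms in each member. O5-C1 closes at C1, the atom next to the methylene carbon. How long is that new bond in each member? O5-C1 at the transition state of the trifluoromethyl member, 2.20 Å, is shorter than that bond at the transition state of the ethoxy member, 2.25 Å.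

The other new bond, C4-C2, closes at the terminal carbon, on the far side of the alkyne from the group. The optimised structures put the two distances side by side: C4-C2 at 2.17 Å and O5-C1 at 2.20 Å at the transition state of the trifluoromethyl member, and C4-C2 at 2.15 Å and O5-C1 at 2.25 Å at the transition state of the ethoxy member.

Bond orders are Wiberg bond orders in the IAO basis, at B3LYP-D3(BJ)/def2-SVP. How far have the two forming bonds come, and how evenly do they change? The two members are about the same in the C4-C2 distance, the mean share of their change in bond order that the two forming bonds have made and the synchronicity, all at the transition state. Where on the path does the saddle point lie? The transition state is early in both members.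

The step ends in `C[C:4]1(C)[CH:2]=[C:1](CC(F)(F)F)[O:5][S:6]1` for one member and `CCOC[C:1]1=[CH:2][C:4](C)(C)[S:6][O:5]1` for the other, each with a ring of five atoms: C4, S6, O5, C1 and C2. How does the end of the step compare between the two? The reaction energy in electronic energy between the separate, relaxed molecules of the two sides at ωB97M-V/def2-TZVP//B3LYP-D3(BJ)/def2-SVP in the gas phase for the trifluoromethyl member, -49.5 kcal/mol, and that for the ethoxy member, -50.0 kcal/mol, are about the same.

One comparison of barriers remains. The barrier in electronic energy above the separated molecules at B3LYP-D3(BJ)/def2-SVP in the gas phase for the trifluoromethyl member, 12.3 kcal/mol, and that for the ethoxy member, 13.1 kcal/mol, are about the same.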